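In `CCC/[CH:4]=[CH:6]/[CH2:5][O:3][C:8](C)=[CH2:7]` the oxygen O3 links two unsaturated pieces. On one side it is bonded to the methylene carbon C5, which is joined to C6, and C6 is drawn with a double bond to C4. C4 carries a propyl chain. On the other side O3 is bonded to C8, which bears a methyl group and a double bond to the terminal methylene C7.

What has to happen to reach `CCC[C@@H:4]([CH2:7][C:8](C)=[O:3])[CH:6]=[CH2:5]`? C7-C4 forms and O3-C5 breaks. In the drawn structures C8-O3 rises to a double bond and C5-C6 rises to a double bond. C7-C8 drops to a single bond, and C6-C4 drops to a single bond. The product is a methyl ketone with a vinyl group on C4, which has become a stereocentre. At the transition state the reacting atoms form a ring of six atoms, in the boat shape.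

How many stages should such a path have? The forecaster reasoned that a cyclic shift of this kind would pass through one transition state with no intermediate.

Which of the two bonds should move ahead of the other? The forecaster expected the carbon-oxygen bond to loosen while the new carbon-carbon bond was still long. It reasoned that the growing carbonyl character at O3 and C8 would support that loosening. The forecaster thought that the propyl chain on C4 would delay the bond formation.

Where should the transition state lie, and how high? The forecaster judged that breaking and forming would both be partway along at the top, so that the transition state would be central. For the height, the forecaster assumed that a boat would cost several units of energy beyond the chair value it had in mind.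

Now the path itself, with two conventions stated beforehand. For the energies, the level is B3LYP-D3(BJ)/def2-SVP in the gas phase and the energies are given in electronic energy, unless something else is named; a barrier is counted from the minimum at the reactant end of the path. For the bonds, by bond order is meant the Wiberg bond order in the IAO basis.

Where do C7 and C4 stand at the start of the stretch, and is O3 still bound to C5? In the calculation, at 1% of the stretch of the path in which the bonds change the electronic energy at B3LYP-D3(BJ)/def2-SVP in the gas phase is 15.8 kcal/mol above the minimum at the reactant end of the path, with C7-C4 at 2.75 Å (bond order 0.03), O3-C5 at 1.48 Å (0.87).

The next thing to watch is the top of the profile. The computed path has a barrier in electronic energy above the minimum at the reactant end of the path at B3LYP-D3(BJ)/def2-SVP in the gas phase that comes to 29.1 kcal/mol. A single-point energy on the same geometries yields a barrier in electronic energy above the minimum at the reactant end of the path at ωB97M-V/def2-TZVP//B3LYP-D3(BJ)/def2-SVP in the gas phase that comes to 34.9 kcal/mol. On the height, the blind forecast of 33.0 kcal/mol for the barrier in electronic energy above the minimum at the reactant end of the path at B3LYP-D3(BJ)/def2-SVP in the gas phase came out 3.9 kcal/mol too high.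

Where in the stretch does this top come? The transition state comes at 41% of the stretch of the path in which the bonds change. The blind forecast that the transition state would be central holds: judged by how far the bond changes have come, the transition state is central.

Beyond the top, the same two distances are the ones to look at again. On the product side, at 77% of the stretch of the path in which the bonds change the electronic energy at B3LYP-D3(BJ)/def2-SVP in the gas phase is 15.2 kcal/mol above the minimum at the reactant end of the path, with C7-C4 at 1.97 Å (bond order 0.74), O3-C5 at 2.32 Å (0.08).

What about the sequence of the two bonds? O3-C5 reaches half of its change at 36% of the stretch of the path in which the bonds change, and C7-C4 reaches half of its change at 56% of that stretch. Regarding that sequence, the blind forecast that O3-C5 would change before C7-C4 along the path holds: along the path O3-C5 changes before C7-C4.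

There remains the number of stages: the forecast that the path would run in one stage holds: the path has a single stage.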